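A: Start at the reactant end, with every bond as drawn. The reactant is `CCOC(=O)[CH-:2][S@+:9](C)[CH2:5][CH:3]=[CH2:8]`. S9 carries the positive charge and three carbon neighbours: a methyl group, the allylic methylene C5, and the carbanion C2, which also bears the ethyl ester group.

B: And the allyl arm runs from S9 through C5 and C3 out to the terminal methylene C8. What is the product?

A: `CCOC(=O)[C@@H:2]([CH2:8][CH:3]=[CH2:5])[S:9]C`. C2 is now a stereocentre bonded to C8, and S9 keeps only its methyl group and C2. C8-C2 forms and C5-S9 breaks.

B: The double bond moves as well. C8-C3 drops to a single bond, and C3-C5 rises to a double bond. So the allyl group ends up turned round, attached through its other end.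

A: Yes. The whole change reads `CCOC(=O)[CH-:2][S@+:9](C)[CH2:5][CH:3]=[CH2:8]>>CCOC(=O)[C@@H:2]([CH2:8][CH:3]=[CH2:5])[S:9]C`.

B: Then the open questions. Does C5 leave S9 while C8 is reaching C2, or does one of these events run ahead? Where on the path does the transition state lie? How high is it?

A: Two conventions before anything is quoted. On the bonding side, the charges are IAO charges and the bond orders are of Wiberg's kind, in the IAO basis. On the energy side, unless something else is named, an energy here is an electronic energy at B3LYP-D3(BJ)/def2-SVP in the gas phase, and a barrier is counted from the minimum at the reactant end of the path.

B: Good. Now walk the path. Take a point close to the start of the stretch and look at two things: the gap between C8 and C2, and the carbon-sulfur bond to the allyl arm.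

A: In the calculation, at 2% of the stretch of the path in which the bonds change the electronic energy at B3LYP-D3(BJ)/def2-SVP in the gas phase is 2.4 kcal/mol above the minimum at the reactant end of the path, with C8-C2 at 3.19 Å (bond order 0.03), C5-S9 at 1.96 Å (0.73).

B: Next I want the top of the profile. Where is it?

A: By the computed path, the transition state comes at 45% of the stretch of the path in which the bonds change.

B: Then show me the same two contacts at that place.

A: There, at 45% of the stretch of the path in which the bonds change the electronic energy at B3LYP-D3(BJ)/def2-SVP in the gas phase is 8.0 kcal/mol above the minimum at the reactant end of the path, with C8-C2 at 2.62 Å (bond order 0.22), C5-S9 at 2.42 Å (0.37).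

B: That lets a reader set the two bond orders side by side. What does the calculation itself say about the sequence of the two events?

A: On the order of events, along the path C8-C2 lags behind C5-S9.

B: Is there any stop along the way, a second stage between the sulfur letting go and the carbon arriving?

A: As for the profile's form, the path has a single stage.

B: Now the height, quoted properly.

A: The geometry level itself yields a barrier in electronic energy above the minimum at the reactant end of the path at B3LYP-D3(BJ)/def2-SVP in the gas phase that comes to 8.0 kcal/mol.

B: And with single points from the second functional on the same geometries?

A: That treatment leaves a barrier in electronic energy above the minimum at the reactant end of the path at ωB97M-V/def2-TZVP//B3LYP-D3(BJ)/def2-SVP in the gas phase that comes to 17.6 kcal/mol.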